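Question: for the fragmentation of `C[C:9](O)([NH2:1])[CH2:6]C[C:5](O)=[O:7]` into `[H]/[N:1]=[C:9](/C)O` and `O[C:5]1([OH:7])C[CH2:6]1`, which bonds change, how far has each come at the saddle point, and how high is the barrier?

Read the groups off the drawn structures. C9 carries a methyl group, a hydroxyl group, the amino nitrogen N1 and the methylene carbon C6. One further methylene carbon links C6 to C5, the carbon of the carboxylic acid group, whose carbonyl oxygen is O7. H1 sits on N1. Between reactant and products, C9-C6 breaks and N1-H1 breaks, while C6-C5 forms and O7-H1 forms. The bond C6-C5 closes a three-membered carbon ring in which C5 bears two hydroxyl groups. C9-N1 rises to a double bond, and C5-O7 drops to a single bond. At the transition state the reacting atoms form a ring of six atoms.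

The forecaster reasoned that C5 would be a poor target for attack and that C6 would have to take on carbanion-like character on leaving C9. It thought that the lone pairs on N1 and on the hydroxyl oxygen at C9 would push C6 out, and that placing H1 on O7 would activate C5. The forecaster judged that the products should lie well above the reactant, so it expected a high barrier. The forecaster argued that C9-C6 would need to be substantially cleaved before C6 could swing toward C5, because closing the small ring should require compressing the angle at the intervening methylene carbon. It therefore expected a strongly stretched C9-C6, a C6-C5 contact that would be only a partial bond, and C9-C6 to be the further along of the two.

The energies are electronic energies at B3LYP-D3/TZVP in the gas phase, each side as the set optimised it, each molecule on its own: the energies and the saddle point come from the RGD1 data set, which assigned the saddle point to this reaction with a trained classifier and reports no path followed from it at a DFT level. Ours are the bond orders (Wiberg, IAO basis) and the IAO charges, at B3LYP-D3(BJ)/def2-SVP on the set's geometries.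

The optimised saddle point has lengths of 1.82 Å for C6-C5 and 1.64 Å for O7-H1 and 2.55 Å for C9-C6 and 1.06 Å for N1-H1 at the transition state. For the closing ring bond, the forecast of 1.95 Å for C6-C5 was 0.13 Å too long, which counts as a hit. The forecast of 2.35 Å for C9-C6 was 0.20 Å too short. In shares of bond order change, C9-C6 stands at 78% of its change in bond order, and C6-C5 stands at 57% of its change in bond order. On these two carbon-carbon bonds set side by side, the blind forecast that C9-C6 would be further along than C6-C5 at the transition state has the numbers leaning in its favour: they put C9-C6 ahead, though not by enough on every measure for a firm call. The hydrogen transfer is the next thing to ask about: N1-H1 stands at 20% of its change in bond order at the transition state, and O7-H1 stands at 17% of its change in bond order. Both carbon-carbon bonds can be compared with it: C9-C6 is further along than N1-H1 at the transition state, and C6-C5 is further along than O7-H1 at the transition state. As to where the saddle point stands between the two sides, the transition state is central.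

Now the energies. The calculation finds a barrier of 75.4 kcal/mol above the reactant. Regarding that height, the blind forecast of 84.0 kcal/mol for the barrier was 8.6 kcal/mol too high. The two sides differ by a reaction energy of 46.4 kcal/mol. The way back has a 29.0 kcal/mol reverse barrier above the separate products.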